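On seeing `[O:2]=[CH:8][C:7]1([CH:5]=[O:4])CO1`, the forecaster thought of the size of the ring through which the hydrogen has to travel. Two formyl groups sit on one carbon of an epoxide, C7. One of them leaves as `[C-]#[O+]`, and its hydrogen ends up on the oxygen of the other, which gives `O/C=C1\CO1`.

Which bonds have to change? With labels the step is `C1O[C:7]1([CH:8]=[O:2])[CH:5]=[O:4]>>C1O/[C:7]1=[CH:8]/[OH:2].[O+:4]#[C-:5]`. C5-C7 breaks and C5-H5 breaks, which frees the carbon monoxide. O2-H5 forms. In the drawn structures C8-O2 drops to a single bond, C7-C8 rises to a double bond and C5-O4 rises to a triple bond. The reacting atoms H5, C5, C7, C8 and O2 make a ring of five.

What would that ring mean for the barrier? The forecaster reasoned that a ring of five atoms should give the hydrogen an awkward passage compared with a ring of six. It expected the barrier to be tall on that ground alone. The forecaster judged that the groups on the molecule would bring no relief. It expected a barrier of the kind it associated with five-centre hydrogen transfers that go along with the cleavage of a carbon-carbon bond.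

Where on the path would the transition state lie? The forecaster argued that the double bond hanging outside a three-membered ring should make the product costly. It expected the products to lie above the reactant in electronic energy. The forecaster concluded that the transition state should therefore look like the products, that the carbon-carbon bond would be largely gone there, and that the hydrogen would already be close to its new oxygen. Its guesses for the two distances followed from that reasoning.

What does the saddle point look like in the calculation? The geometry has O2-H5 at 1.23 Å and C5-H5 at 1.38 Å and C5-C7 at 1.99 Å at the transition state. For the starting values, the calculation gives a C5-C7 distance of 1.51 Å at the reactant end of the path and a C5-H5 distance of 1.12 Å. The new bond to hydrogen ends with an O2-H5 distance of 0.97 Å at the product end of the path. The vibration that carries the molecule over the saddle shows a single imaginary frequency of 1381i cm-1. Within that mode, O2-H5 makes up 55% of the stretching of the three forming and breaking bonds in the imaginary mode, and C5-H5 makes up 44% of the stretching of the three forming and breaking bonds in the imaginary mode. For the carbon-carbon bond, C5-C7 makes up 1% of the stretching of the three forming and breaking bonds in the imaginary mode.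

How far have the bonds changed at that point? A convention is needed for this: charges are IAO charges and bond orders are Wiberg bond orders in the IAO basis, at B3LYP-D3(BJ)/def2-SVP. The calculation gives a bond order of 0.40 for O2-H5 at the transition state, and the bond order of C5-H5 at the transition state, 0.48, and that of C5-C7, 0.44, are about the same. As for the two bonds to hydrogen, O2-H5 and C5-H5 are about equally far along at the transition state. Over all three bonds, on average the three forming and breaking bonds stand at 50% of their change in bond order at the transition state. The calculation also gives a synchronicity of 0.96 at the transition state, and the path has a single stage. Two of the bonds that only change their order show a bond order of 1.40 for C8-O2 at the transition state and a bond order of 1.32 for C7-C8.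

Does the hydrogen carry charge as it crosses? The calculation gives H5 with a charge of 0.12 e at the reactant end of the path and then H5 with a charge of 0.24 e at the transition state. The oxygen that receives it appears as O2 with a charge of -0.36 e at the reactant end of the path and then as O2 with a charge of -0.44 e at the transition state.

How high is the climb? The convention for energies comes in here: unless something else is named, an energy here is an electronic energy at M06-2X/def2-TZVP on geometries from B3LYP-D3(BJ)/def2-SVP in the gas phase, and a barrier is counted from the minimum at the reactant end of the path. The calculation gives a barrier of 50.2 kcal/mol in electronic energy above the minimum at the reactant end of the path at M06-2X/def2-TZVP//B3LYP-D3(BJ)/def2-SVP in the gas phase. For the whole step it gives a reaction energy of 17.4 kcal/mol in electronic energy between the minima at the two ends of the path at M06-2X/def2-TZVP//B3LYP-D3(BJ)/def2-SVP in the gas phase.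

Now the guesses, one at a time. On the height: the blind forecast of 62.0 kcal/mol for the barrier in electronic energy above the minimum at the reactant end of the path at M06-2X/def2-TZVP//B3LYP-D3(BJ)/def2-SVP in the gas phase came out 11.8 kcal/mol too high.

On the new bond to hydrogen: the blind forecast of 1.35 Å for O2-H5 at the transition state came out 0.12 Å too long, which counts as a hit.

On the bond that releases the carbon monoxide: the forecast of 2.10 Å for C5-C7 came out 0.11 Å too long, which counts as a hit.

On the place of the saddle point along the path: the blind forecast that the transition state would be late does not hold: this is a central transition state.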